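The forecaster could see the drawn structures, the list of bonds that change, and the method to be used. It could see no energy, no distance and no bond order from the calculation.

The structures say this much. The starting material `C[c:9]1[cH:2][cH:6][n:8][o:5]1` is a ring of five atoms with a methyl group on C9. The products are `C#CC` and `C#[N+][O-]`, written with labels as `C[c:9]1[o:5][n:8][cH:6][cH:2]1>>C[C:9]#[CH:2].[N+:8]([O-:5])#[CH:6]`. Two ring bonds have to go: C2-C6 breaks and C9-O5 breaks. The five ring atoms are also the five reacting atoms at the transition state.

The forecaster reasoned that the ring would open in one pass through a cyclic transition state. It thought that the two fragments would be held by weaker bonding than the ring. The forecaster argued that the ring-forming direction should release much energy over a small barrier of its own, so the ring opening would have to pay the whole reaction energy and that barrier on top. The forecaster therefore expected a very high barrier. The methyl group on C9 was expected to change the barrier only slightly. The forecaster inferred that so costly a step should have a transition state that looks like the separated fragments, and it expected both breaking bonds to be long there. It guessed that the carbon-oxygen bond would be the weaker and more polar one, so it expected that bond to be stretched beyond the carbon-carbon bond.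

Now the geometry. In the ring the calculation gives C2-C6 at 1.43 Å at the reactant end of the path and C9-O5 at 1.35 Å. At the saddle point it finds 2.20 Å for C2-C6 and 2.46 Å for C9-O5 at the transition state. A word on terms: by bond order is meant the Wiberg bond order in the IAO basis, by charge the IAO charge, at B3LYP-D3(BJ)/def2-SVP. The calculation gives a bond order of 0.28 for C2-C6 at the transition state and a bond order of 0.17 for C9-O5. In terms of progress, on average the two breaking bonds stand at 82% of their change in bond order. The calculation also finds that the path has a single stage.

What does the opening cost? For what comes next, energies are given in electronic energy at M06-2X/def2-TZVP//B3LYP-D3(BJ)/def2-SVP in the gas phase, unless something else is named, and a barrier is counted from the minimum at the reactant end of the path. The calculation gives a barrier of 99.8 kcal/mol in electronic energy above the minimum at the reactant end of the path at M06-2X/def2-TZVP//B3LYP-D3(BJ)/def2-SVP in the gas phase. For the whole step it gives a reaction energy of 79.7 kcal/mol in electronic energy between the minima at the two ends of the path at M06-2X/def2-TZVP//B3LYP-D3(BJ)/def2-SVP in the gas phase.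

The guesses can now be taken one by one. On the cost of the climb, the blind forecast of 70.0 kcal/mol for the barrier in electronic energy above the minimum at the reactant end of the path at M06-2X/def2-TZVP//B3LYP-D3(BJ)/def2-SVP in the gas phase came out 29.8 kcal/mol too low. On the carbon-carbon distance, the blind forecast of 2.15 Å for C2-C6 at the transition state came out 0.05 Å too short, which counts as a hit. On the carbon-oxygen distance, the forecast of 2.25 Å for C9-O5 came out 0.21 Å too short. On where the saddle point lies along the path, the blind forecast that the transition state would be late holds: the saddle point is late.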